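Start with what the drawing shows. In `C/[N:2]=[CH:6]\[C:7](O)=[C:3](\C)N` the imine nitrogen N2 carries a methyl group and is doubly bonded to C6, a carbon that bears only a hydrogen. C6 is singly bonded to C7, which carries a hydroxyl group. C7 is doubly bonded to C3, and C3 holds a methyl group and an amino group. So the chain runs N2, C6, C7, C3, with a double bond at each end and a single bond in the middle.

In the product `C[N:2]1[CH:6]=[C:7](O)[C@@:3]1(C)N` the two ends of that chain are joined. C3-N2 forms, and the drawn molecule becomes a ring of four atoms. C3 now has four single bonds: to N2, to C7, to its methyl group and to its amino group. The other bonds of the chain shift along. C7-C3 drops to a single bond, C7-C6 rises to a double bond, and C6-N2 drops to a single bond. The hydroxyl group stays on C7, now on the ring's double bond, and the methyl group stays on N2. At the saddle point the reacting atoms form a ring of four atoms.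

The bookkeeping is simple. What the drawing leaves open is the cost. How high is the barrier to closing this ring? Does the product lie above or below the open chain? And how does the answer depend on the level at which the energy is taken?

A word on conventions comes before any energy: the level is B3LYP-D3(BJ)/def2-SVP in the gas phase and the energies are given in electronic energy, unless something else is named; a barrier is counted from the minimum at the reactant end of the path. All structures, the saddle point and the minima on both sides of it, were optimised at that level; every other level is an energy evaluation on those structures.

For the ring closure the calculation finds a 52.7 kcal/mol barrier in electronic energy above the minimum at the reactant end of the path at B3LYP-D3(BJ)/def2-SVP in the gas phase. Across the step it gives a reaction energy in electronic energy between the minima at the two ends of the path at B3LYP-D3(BJ)/def2-SVP in the gas phase that comes to 15.6 kcal/mol.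

What does the dispersion term contribute? Leaving it out gives a 53.3 kcal/mol barrier in electronic energy above the minimum at the reactant end of the path at B3LYP/def2-SVP//B3LYP-D3(BJ)/def2-SVP in the gas phase. Put as a shift, at B3LYP-D3(BJ)/def2-SVP, in electronic energy, the D3(BJ) dispersion term moves the barrier, counted from the minimum at the reactant end of the path, by 0.6 kcal/mol, which counts as about the same. The open chain and the ring are then separated by a reaction energy in electronic energy between the minima at the two ends of the path at B3LYP/def2-SVP//B3LYP-D3(BJ)/def2-SVP in the gas phase that comes to 15.7 kcal/mol.

Next come the two levels with the triple-zeta basis set. One of them yields a 58.3 kcal/mol barrier in electronic energy above the minimum at the reactant end of the path at M06-2X/def2-TZVP//B3LYP-D3(BJ)/def2-SVP in the gas phase. Against the geometry's own level, in electronic energy in the gas phase, the change from B3LYP-D3(BJ)/def2-SVP to M06-2X/def2-TZVP//B3LYP-D3(BJ)/def2-SVP raises the barrier, counted from the minimum at the reactant end of the path, by 5.5 kcal/mol. For the whole step this level has a reaction energy in electronic energy between the minima at the two ends of the path at M06-2X/def2-TZVP//B3LYP-D3(BJ)/def2-SVP in the gas phase that comes to 13.9 kcal/mol.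

The remaining level returns a 55.9 kcal/mol barrier in electronic energy above the minimum at the reactant end of the path at ωB97M-V/def2-TZVP//B3LYP-D3(BJ)/def2-SVP in the gas phase. Here, in electronic energy in the gas phase, the change from B3LYP-D3(BJ)/def2-SVP to ωB97M-V/def2-TZVP//B3LYP-D3(BJ)/def2-SVP raises the barrier, counted from the minimum at the reactant end of the path, by 3.2 kcal/mol. The step comes with a reaction energy in electronic energy between the minima at the two ends of the path at ωB97M-V/def2-TZVP//B3LYP-D3(BJ)/def2-SVP in the gas phase that comes to 12.2 kcal/mol.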